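Student: Which bonds change when this substituted cyclobutene opens, and how large is the barrier of the step?

Tutor: Start with the groups on the reacting atoms in `C[Si](C)(C)C[C@:2]1(C)[CH:3]=[CH:4][CH2:7]1>>C[Si](C)(C)C/[C:2](C)=[CH:3]/[CH:4]=[CH2:7]`. C2 is a quaternary ring carbon. It bears a methyl group and a trimethylsilylmethyl group, whose methylene stands between C2 and the silicon atom, and its two ring bonds run to C3 and C7. The silicon atom carries three methyl groups and is bonded to no reacting atom. C3 and C4 are the two alkene carbons of the ring, and each bears one hydrogen. C7 is the ring methylene, joined to C2 and C4. The ring of the reactant has four atoms, and C2 is drawn as a stereocentre.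

The step drawn here, read from left to right, is an electrocyclic ring opening of a cyclobutene.

The one bond that is lost is C2-C7, so the ring opens between the quaternary carbon and the ring methylene. C2-C3 rises to a double bond. C4-C7 rises to a double bond. C3-C4 drops to a single bond. No hydrogen moves: C3 and C4 each keep one, and C7 keeps two. The side chain on C2 is bonded the same way on both sides of the arrow.

The product is an open-chain diene. C2 now bears its two groups on a double bond to C3, and C7 is a terminal methylene on C4. As drawn, the trimethylsilylmethyl group is trans to C4 across the C2-C3 double bond, and the methyl group is cis to C4. C2 is a stereocentre no longer.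

The geometries come from B3LYP-D3(BJ)/def2-SVP; the barriers, electronic energies in the gas phase, count from the reactant at its lowest located minimum.

-2.1 kcal/mol: by so much this step's barrier moves from B3LYP-D3(BJ)/def2-SVP, 32.6 kcal/mol, to B3LYP-D3(BJ)/def2-TZVP, 30.5 kcal/mol.

The class's own record, 208 steps computed alike: a median move of -2.1 kcal/mol, eight of ten from -2.4 kcal/mol to -1.6 kcal/mol: this step lies inside that span.

The barrier at B3LYP-D3(BJ)/def2-SVP with the class's median added came within 0.5 kcal/mol of the barrier at B3LYP-D3(BJ)/def2-TZVP in eight of ten or more of these steps: allow for as much on a next step of the class.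

Tried on this step: 30.5 kcal/mol expected, 30.5 kcal/mol found at B3LYP-D3(BJ)/def2-TZVP: off by 0.0 kcal/mol, inside the allowance.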